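`CO[B:7](OC)[CH2:9][C:3]#[C:2]C(F)(F)F.FC(F)[CH:1]=[O:5]`

The question is how high the barrier of this step stands at each of several levels of theory, when all of them use the structures from a single optimisation.

The boron atom B7 carries two methoxy groups and the methylene carbon C9. C9 is bonded to C3, one end of a triple bond, and the other end of that bond, C2, carries a trifluoromethyl group. In the partner molecule, the carbonyl carbon C1 carries a difluoromethyl group and a hydrogen, and its oxygen is O5. The reaction as drawn is `CO[B:7](OC)[CH2:9][C:3]#[C:2]C(F)(F)F.FC(F)[CH:1]=[O:5]>>CO[B:7](OC)[O:5][C@H:1](C(F)F)[C:2](C(F)(F)F)=[C:3]=[CH2:9]`. The step drawn here, read from left to right, is a propargylboration of an aldehyde, in which the far end of the triple bond takes the carbonyl carbon over a ring of six. Two bonds form, C2-C1 and B7-O5, and C9-B7 breaks. O5-C1 drops to a single bond, C2-C3 drops to a double bond, and C3-C9 rises to a double bond. At the saddle point the reacting atoms form a ring of six atoms.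

The saddle point and the minima on both sides were optimised at B3LYP-D3(BJ)/def2-SVP, and every other level is a single point on those structures. What barrier does each level give? What reaction energy goes with each level? And how far does each barrier lie from the value at the level of the optimisation?

Energies are given in electronic energy at B3LYP-D3(BJ)/def2-SVP in the gas phase and a barrier is counted from the separated molecules, unless something else is named. The optimised saddle point carries a barrier of 2.1 kcal/mol above the separated molecules, in electronic energy at B3LYP-D3(BJ)/def2-SVP in the gas phase. A first single point brings a barrier of 5.8 kcal/mol above the separated molecules, in electronic energy at ωB97X-D/def2-SVP//B3LYP-D3(BJ)/def2-SVP in the gas phase. A second single point brings a barrier of 11.2 kcal/mol above the separated molecules, in electronic energy at ωB97X-D/6-311+G(d,p)//B3LYP-D3(BJ)/def2-SVP in the gas phase. A third single point brings a barrier of 1.5 kcal/mol above the separated molecules, in electronic energy at M06-2X/6-31G(d)//B3LYP-D3(BJ)/def2-SVP in the gas phase. Beside it stands a barrier of 11.4 kcal/mol above the complex of the two partners, in electronic energy at M06-2X/6-31G(d)//B3LYP-D3(BJ)/def2-SVP in the gas phase. The fourth single point brings a barrier of 0.3 kcal/mol above the separated molecules, in electronic energy at PBE0-D3(BJ)/def2-SVP//B3LYP-D3(BJ)/def2-SVP in the gas phase. Its companion is a barrier of 9.1 kcal/mol above the complex of the two partners, in electronic energy at PBE0-D3(BJ)/def2-SVP//B3LYP-D3(BJ)/def2-SVP in the gas phase. Keep basis-set superposition in mind: with a double-zeta basis, partners that sit close use each other's basis functions, so the complex and the saddle point both come out a few kcal/mol too low relative to the separated molecules.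

Now the reaction energies. The level of the optimisation comes to a reaction energy of -58.0 kcal/mol between the separate, relaxed molecules of the two sides, in electronic energy at B3LYP-D3(BJ)/def2-SVP in the gas phase. In the same order of levels, next stands a reaction energy of -57.6 kcal/mol between the separate, relaxed molecules of the two sides, in electronic energy at ωB97X-D/def2-SVP//B3LYP-D3(BJ)/def2-SVP in the gas phase. Then comes a reaction energy of -50.5 kcal/mol between the separate, relaxed molecules of the two sides, in electronic energy at ωB97X-D/6-311+G(d,p)//B3LYP-D3(BJ)/def2-SVP in the gas phase. After that the series has a reaction energy of -60.8 kcal/mol between the separate, relaxed molecules of the two sides, in electronic energy at M06-2X/6-31G(d)//B3LYP-D3(BJ)/def2-SVP in the gas phase. It closes with a reaction energy of -60.3 kcal/mol between the separate, relaxed molecules of the two sides, in electronic energy at PBE0-D3(BJ)/def2-SVP//B3LYP-D3(BJ)/def2-SVP in the gas phase.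

The shifts of the barrier remain, taken in the same order. To begin with, from B3LYP-D3(BJ)/def2-SVP to ωB97X-D/def2-SVP//B3LYP-D3(BJ)/def2-SVP the barrier, counted from the separated molecules, rises by 3.7 kcal/mol; both barriers are in electronic energy in the gas phase. Next, from B3LYP-D3(BJ)/def2-SVP to ωB97X-D/6-311+G(d,p)//B3LYP-D3(BJ)/def2-SVP the barrier, counted from the separated molecules, rises by 9.1 kcal/mol; both barriers are in electronic energy in the gas phase. For the third single point, from B3LYP-D3(BJ)/def2-SVP to M06-2X/6-31G(d)//B3LYP-D3(BJ)/def2-SVP the barrier, counted from the separated molecules, moves by 0.6 kcal/mol: the two values count as about the same; both barriers are in electronic energy in the gas phase. Finally, from B3LYP-D3(BJ)/def2-SVP to PBE0-D3(BJ)/def2-SVP//B3LYP-D3(BJ)/def2-SVP the barrier, counted from the separated molecules, falls by 1.8 kcal/mol; both barriers are in electronic energy in the gas phase.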